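How high is the barrier for this step, `C/[CH:6]=[N:1]\[CH:9](O)[N:5](C)C>>C[CH:6](/[N:1]=[CH:9]/O)[N:5](C)C`, and what does its transition state look like?

Let us begin with what a forecaster could see and what it could not. It had the structures, the bonds that change, the level and the medium, and it had no number from the calculation. Read the drawn reactant along its chain: C6 carries a methyl group and is double-bonded to N1, N1 is joined to C9, and C9 carries a hydroxyl group and N5, the nitrogen of the dimethylamino group. In the product N5 stands on C6, and N1 is double-bonded to C9, which still carries the hydroxyl group. So N5-C6 forms and C9-N5 breaks, while C6-N1 drops to a single bond and C9-N1 rises to a double bond.

The forecaster reasoned that the lone pair on N5 could form the new bond while the old one stretched. The forecaster pictured a four-membered cyclic arrangement bridging both carbons. The forecaster argued that two stretched carbon-nitrogen bonds and separated charge, with nothing around the molecule to relieve it, would put the barrier above those of simple rotations or proton transfers. The forecaster judged the two termini electronically similar and the reaction close to thermoneutral. The forecaster concluded that the transition state should be central. Both N5-C6 and C9-N5 were expected to be stretched to a similar length, with C9-N5 slightly longer since the hydroxyl oxygen should help C9 carry cationic character.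

Now for the calculation, and first its convention: barriers are counted from the minimum at the reactant end of the path; unless something else is named they are given in electronic energy, in the gas phase, at ωB97M-V/def2-TZVP//B3LYP-D3(BJ)/def2-SVP. In the calculation, with the saddle point and the minima on both sides kept as optimised at B3LYP-D3(BJ)/def2-SVP, the barrier in electronic energy above the minimum at the reactant end of the path in the gas phase comes to 47.9 kcal/mol at B3LYP-D3(BJ)/def2-SVP, 48.3 kcal/mol at M06-2X/def2-TZVP and 47.4 kcal/mol at ωB97M-V/def2-TZVP. The blind forecast of 38.0 kcal/mol for the barrier in electronic energy above the minimum at the reactant end of the path at ωB97M-V/def2-TZVP//B3LYP-D3(BJ)/def2-SVP in the gas phase was 9.4 kcal/mol too low. The step as a whole comes to a -2.7 kcal/mol reaction energy in electronic energy between the minima at the two ends of the path at ωB97M-V/def2-TZVP//B3LYP-D3(BJ)/def2-SVP in the gas phase.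

Next, the geometry of the saddle point. The forming bond ends up as N5-C6 measuring 1.45 Å at the product end of the path, and the optimised saddle point has N5-C6 measuring 1.85 Å at the transition state. The forecast of 2.00 Å for N5-C6 was 0.15 Å too long, which counts as a hit. The breaking bond starts as C9-N5 measuring 1.45 Å at the reactant end of the path, and the saddle point has C9-N5 measuring 1.62 Å at the transition state. The forecast of 2.05 Å for C9-N5 was 0.43 Å too long. Side by side, C9-N5 at the transition state, 1.62 Å, is shorter than N5-C6, 1.85 Å.

How far has each bond come? The bond orders are of Wiberg's kind, in the IAO basis and the charges are IAO charges, at B3LYP-D3(BJ)/def2-SVP. The saddle point has N5-C6 with a bond order of 0.56 at the transition state and C9-N5 with a bond order of 0.76. The remaining pair shows C6-N1 with a bond order of 1.30 and C9-N1 with a bond order of 1.13. For the migrating nitrogen the charges are -0.26 e on N5 at the reactant end of the path and -0.14 e on N5 at the transition state. For the carbon it moves to, they are 0.07 e on C6 at the reactant end of the path and 0.17 e on C6 at the transition state. Turning the bond orders into progress, N5-C6 stands at 55% of its change in bond order, and C9-N5 stands at 23% of its change in bond order. On average the two forming and breaking bonds stand at 39% of their change in bond order. At the transition state, N5-C6 is further along than C9-N5. Along the path the bonds change in one stage, and along the path N5-C6 changes before C9-N5. The blind forecast that the transition state would be central does not hold: the saddle point is early.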